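In `C[C:4](=[CH2:5])[CH2:7][S@@:1](C)=[N:2]S(=O)(=O)c1cccnc1>>C[C:4]([CH2:5][N:2](S(=O)(=O)c1cccnc1)[S:1]C)=[CH2:7]`, the bond C5-N2 has to be made and the bond C7-S1 has to be broken. The step drawn here, read from left to right, is a [2,3] rearrangement of an allyl sulfilimine to an N-allyl sulfenamide.

The reactant and the product are both drawn without formal charges. In the reactant, S1 carries three groups: a methyl group, the methylene carbon C7, and N2, to which it is joined by a double bond as drawn. S1 is also drawn with a defined configuration. N2 has one further partner, the sulfur of a sulfonyl group, and that sulfur bears two oxygens and a pyridine ring, attached through a ring carbon meta to the ring nitrogen. C7 is joined by a single bond to C4, and C4 carries a methyl group and is joined by a double bond to the terminal methylene carbon C5. Read along the bonds, the reacting atoms form the chain C5, C4, C7, S1, N2, whose two ends are the atoms of the new bond.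

In the product, C4-C7 rises to a double bond and C5-C4 drops to a single bond, which makes C7 the new terminal methylene carbon. N2 now bears C5, S1 and the sulfonyl sulfur, with a single bond to S1. S1 now bears only N2 and its methyl group, and the product is drawn with no stereocentre.

Barriers from the reactant at its lowest located minimum, in electronic energy, in the gas phase, on geometries optimised at B3LYP-D3(BJ)/def2-SVP. This step's barrier is 8.6 kcal/mol at B3LYP-D3(BJ)/def2-SVP and 20.1 kcal/mol at ωB97M-V/def2-TZVP: it moves by +11.5 kcal/mol. In its class, 70 steps computed alike, the same change comes to +10.6 kcal/mol in the median and to between +9.0 kcal/mol and +12.0 kcal/mol in eight of ten: this step lies inside that span. Take the barrier at B3LYP-D3(BJ)/def2-SVP of a next step computed alike and add the median of its class; the barrier at ωB97M-V/def2-TZVP should lie within 1.6 kcal/mol of that: eight of ten or more of the counted steps lay inside. By themselves this step's two barriers differ by 11.5 kcal/mol; after the median is added the sum, 19.2 kcal/mol, stands 0.9 kcal/mol away, within the allowance. This step does not belong to the 70 steps counted.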